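Let us start with what the forecaster had on the desk and what it lacked. It had the two drawn structures, `C[CH:1]([NH2:7])[CH2:2][O:5]O` and `C[CH:1]([O:5]O)[CH2:2][NH2:7]`, the bonds that change, and the method to be used. It had no energy, no length and no optimised geometry.

Read the drawing yourself. The amino group sits on C1, the carbon that also bears the methyl group. The hydroperoxy group hangs on C2 through O5. In the product the two groups have swapped carbons. C2-N7 forms and C1-O5 forms. C2-O5 breaks and C1-N7 breaks. The oxygen-oxygen bond and the carbon skeleton are drawn the same on both sides.

How did the forecaster get from there to a barrier? The forecaster pictured both migrating groups bridging the bond between C1 and C2 in one event, each partly bonded to both carbons. It reasoned that neither group should migrate easily in a neutral closed-shell molecule, and that the electron count of such a bridged arrangement should be unfavourable. The forecaster concluded that the barrier should lie well above that of a bond rotation or a proton transfer.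

Where on the path would the saddle point lie? The forecaster judged the two isomers to be close in stability, so it expected a transition state about midway between them. It expected the nitrogen to be roughly equidistant from the two carbons. The forecaster thought that both partial bonds to nitrogen would be stretched well beyond a normal single bond. It guessed the breaking one slightly shorter than the forming one, arguing that the two migrating groups are not identical.

Now to the optimised structures, beginning with nitrogen. The bond that must form ends as a C2-N7 distance of 1.46 Å at the product end of the path, and at the saddle point you find a C2-N7 distance of 1.61 Å at the transition state. On this forming bond: the forecast of 2.05 Å for C2-N7 is 0.44 Å longer than the calculated value. What about the bond that nitrogen gives up? It starts as a C1-N7 distance of 1.46 Å at the reactant end of the path, and the optimised saddle point has a C1-N7 distance of 1.65 Å at the transition state. The forecast of 1.98 Å for C1-N7 is 0.33 Å longer than the calculated value.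

Look next at the oxygen side. For the two contacts of O5, C1-O5 at the transition state, 2.32 Å, and C2-O5, 2.32 Å, are about the same. The saddle point itself carries a single imaginary frequency of 614i cm-1, and the reacting atoms form a ring of four atoms there.

How far has each bond come? A word on terms: by bond order is meant the Wiberg bond order in the IAO basis, by charge the IAO charge, at B3LYP-D3(BJ)/def2-SVP. On the nitrogen side, C2-N7 has made 73% of its change in bond order at the transition state, while C1-N7 has made 31% of its change in bond order. On the oxygen side, C2-O5 has made 89% of its change in bond order, and C1-O5 has made 10% of its change in bond order. Over all of them, on average the four forming and breaking bonds stand at 51% of their change in bond order. As to where the saddle point lies, the blind forecast that the transition state would be central holds: the transition state is central.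

That leaves the height of the climb. One convention for the energies: what follows is electronic energy at M06-2X/def2-TZVP on geometries from B3LYP-D3(BJ)/def2-SVP in the gas phase wherever nothing else is named, with each barrier counted from the minimum at the reactant end of the path. The calculation arrives at a barrier in electronic energy above the minimum at the reactant end of the path at M06-2X/def2-TZVP//B3LYP-D3(BJ)/def2-SVP in the gas phase that comes to 79.3 kcal/mol. Concerning that height, the blind forecast of 62.0 kcal/mol for the barrier in electronic energy above the minimum at the reactant end of the path at M06-2X/def2-TZVP//B3LYP-D3(BJ)/def2-SVP in the gas phase lies 17.3 kcal/mol under the calculated value.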